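`COC(=O)[N-:5][N+:4](C)=[CH2:2].O=C[CH:6]=[CH2:7]`

A methoxycarbonyl group sits on N5 and a methyl group on N4 of the first molecule, and a formyl group sits on C6 of the second: `COC(=O)[N-:5][N+:4](C)=[CH2:2].O=C[CH:6]=[CH2:7]>>COC(=O)[N:5]1[N:4](C)[CH2:2][C@H:6](C=O)[CH2:7]1`. As drawn, from left to right, this step is a 1,3-dipolar cycloaddition of an azomethine imine to an alkene. The first molecule, `[CH2:2]=[N+:4](C)[N-:5]C(=O)OC`, is an open chain in which C2, a methylene end, is double-bonded to N4, and N4 is singly bonded to N5. N4 carries the formal positive charge and N5 the formal negative charge, so the molecule is neutral overall. The second molecule, `[CH2:7]=[CH:6]C=O`, is a three-carbon aldehyde whose C6-C7 double bond ends in the methylene carbon C7, and C6 has one hydrogen. On the product side stands `COC(=O)[N:5]1[CH2:7][C@@H:6](C=O)[CH2:2][N:4]1C`, a saturated five-membered ring of two nitrogens and three carbons. Two bonds are new: C2-C6 forms, and N5-C7 forms. The C2-N4 double bond drops to a single bond, and the C6-C7 double bond drops to a single bond too. Neither N4 nor N5 bears a formal charge in the product. C6 lies between the methylene carbons C2 and C7 and is a stereocentre, drawn with one configuration. The energies are electronic, in the gas phase; by reaction energy is meant the difference between the separate, relaxed molecules of the two sides; the geometries come from B3LYP-D3(BJ)/def2-SVP and stay the same at both levels. The reaction energy of this step is -47.2 kcal/mol at B3LYP-D3(BJ)/def2-SVP, -38.2 kcal/mol at B3LYP-D3(BJ)/def2-TZVP: the reaction energy shifts by +9.0 kcal/mol. Over 238 counted steps of this class, the same change of level shifts the reaction energy by +8.8 kcal/mol in the median, by +8.0 kcal/mol to +10.1 kcal/mol in eight of ten; this step, one of those counted, lies inside that span. For a further step in this class, the estimate of the reaction energy at B3LYP-D3(BJ)/def2-TZVP is the value at B3LYP-D3(BJ)/def2-SVP plus 8.8 kcal/mol, with a margin of 1.3 kcal/mol, as far as that span reaches from the median; the margin is on the shift between the two levels alone, not on how accurate either level is. Worked on this step, -47.2 kcal/mol plus 8.8 kcal/mol makes -38.4 kcal/mol; the value computed at B3LYP-D3(BJ)/def2-TZVP is -38.2 kcal/mol, 0.2 kcal/mol away, inside the margin. With the geometries unchanged, a better level, ωB97M-V/def2-TZVP, gives this step a reaction energy of -49.5 kcal/mol.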